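First thing, on seeing `C[Si:1](C)(C)[CH2:7][C:9](c1ccccc1Cl)=[O:3]>>C[Si:1](C)(C)[O:3][C:9](c1ccccc1Cl)=[CH2:7]`: the forecaster pictured the trimethylsilyl group moving inside the one molecule, from C7 over to the carbonyl oxygen O3. The step drawn here, read from left to right, is a 1,3-shift of a silyl group from carbon to oxygen.

Reading the drawing. Si1 carries three methyl groups and starts out on C7, the methylene carbon between silicon and the carbonyl carbon C9. C9 also carries the aryl ring, which has its chlorine in the ortho position. O3 is the carbonyl oxygen. Going across the arrow, Si1-O3 forms and Si1-C7 breaks. C9-O3 drops to a single bond and C7-C9 rises to a double bond.

Now the reasoning from the structures alone. The forecaster pictured silicon bound to C7 and O3 at once, five-coordinate, and mistakenly put both the departing carbon and the arriving oxygen in the axial positions, though their bonds to C9 hold them on the same side of silicon. From that mistaken picture, the forecaster reasoned that silicon would tolerate such a geometry well. It argued that bending the carbonyl oxygen toward silicon should still cost energy. The forecaster reasoned that the bonding changes should be fairly symmetric, so it expected a central transition state. It expected Si1-C7 stretched and Si1-O3 formed to a like degree. It expected the free-energy barrier to reflect that cost, partly offset by the ease with which silicon expands its coordination.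

On to the calculation, starting with the bond that breaks. The calculation opens with Si1-C7 at 1.92 Å at the reactant end of the path, and next comes Si1-C7 at 2.29 Å at the transition state. The forecast of 2.25 Å for Si1-C7 is 0.04 Å shorter than the calculated value and counts as a hit. Then the forming bond: the optimised structure has Si1-O3 at 1.97 Å. The forecast of 1.95 Å for Si1-O3 is 0.02 Å shorter than the calculated value and counts as a hit. The path closes on Si1-O3 at 1.70 Å at the product end of the path.

Now the motion through the saddle point, which carries a single imaginary frequency of 416i cm-1. Si1-C7 makes up 69% of the stretching of the two forming and breaking bonds in the imaginary mode; Si1-O3 makes up 31% of the stretching of the two forming and breaking bonds in the imaginary mode. The path runs in one stage.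

How far have the bonds come? Bond orders are Wiberg bond orders in the IAO basis and charges are IAO charges. The two bonds on silicon show Si1-O3 with a bond order of 0.41 at the transition state and Si1-C7 with a bond order of 0.36. The two bonds of the carbon-carbon-oxygen chain show C7-C9 with a bond order of 1.39 and C9-O3 with a bond order of 1.32. Si1-O3 has covered 53% of the way to its product bond order, and Si1-C7 has covered 56% of the way to its product bond order. At the transition state, Si1-C7 and Si1-O3 are about equally far along. The two forming and breaking bonds have made 54% of their change in bond order on average at the transition state. The blind forecast that the transition state would be central holds: the transition state is central.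

Charges next, each atom beside itself. Si1 goes in with a charge of 1.12 e on Si1 at the reactant end of the path, and then comes a charge of 1.20 e on Si1 at the transition state. For the oxygen, the calculation has a charge of -0.42 e on O3 at the reactant end of the path, and then a charge of -0.53 e on O3 at the transition state. For the carbon it has a charge of -0.57 e on C7 at the reactant end of the path, and then a charge of -0.51 e on C7 at the transition state.

That leaves the energies. The level is B3LYP-D3(BJ)/def2-SVP in the gas phase and the energies are given in free energy (harmonic, 1 M), unless something else is named; a barrier is counted from the reactant at its lowest located minimum. The two ends of the path come first, with a -7.9 kcal/mol reaction energy in free energy (harmonic, 1 M) between the separate, relaxed molecules of the two sides at B3LYP-D3(BJ)/def2-SVP in the gas phase.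

Does the surrounding medium move the barrier? Going from the gas phase to a conductor-like polarizable continuum model of acetonitrile at B3LYP-D3(BJ)/def2-SVP, in electronic energy, raises the barrier, counted from the reactant at its lowest located minimum, by 1.4 kcal/mol. Going from the gas phase to the SMD (solvation model based on density) continuum model of acetonitrile at B3LYP-D3(BJ)/def2-SVP, in electronic energy, moves the barrier, counted from the reactant at its lowest located minimum, by 0.9 kcal/mol, which counts as about the same.

Then the same structures, rescored. One rescoring brings a 35.3 kcal/mol barrier in free energy (harmonic, 1 M) above the reactant at its lowest located minimum at ωB97X-D/def2-SVP//B3LYP-D3(BJ)/def2-SVP in the gas phase. Another has a 31.2 kcal/mol barrier in free energy (harmonic, 1 M) above the reactant at its lowest located minimum at M06-2X/6-31G(d)//B3LYP-D3(BJ)/def2-SVP in the gas phase. The remaining one stands at a 29.7 kcal/mol barrier in free energy (harmonic, 1 M) above the reactant at its lowest located minimum at ωB97M-V/def2-TZVP//B3LYP-D3(BJ)/def2-SVP in the gas phase. The last barrier of these notes is a 33.7 kcal/mol barrier in free energy (harmonic, 1 M) above the reactant at its lowest located minimum at B3LYP-D3(BJ)/def2-SVP in the gas phase. The blind forecast of 30.0 kcal/mol for the barrier in free energy (harmonic, 1 M) above the reactant at its lowest located minimum at B3LYP-D3(BJ)/def2-SVP in the gas phase lies 3.7 kcal/mol under the calculated value.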